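`CC([CH:1]=[O:5])[CH:6](O)[OH:7]`

What is the barrier of this step, and what margin do I keep on a further step of its kind?

Start with the ring of six reacting atoms at the saddle point, C1, O5, H7, O7, C6 and H6, which belong to this reaction: `CC([CH:1]=[O:5])[CH:6](O)[OH:7]>>CC([CH2:1][OH:5])[C:6](O)=[O:7]`. Sorted by what happens to the bonds, this step stands with steps that start from one molecule, from two public data sets, recomputed at one level, in which likewise a carbon-hydrogen bond forms, a hydrogen-oxygen bond forms, a carbon-hydrogen bond breaks, a hydrogen-oxygen bond breaks, a carbon-oxygen single bond becomes a double bond and a carbon-oxygen double bond becomes a single bond. Membership goes by the changing bonds and by which of them share an atom, not by what else the molecule bears; the largest member has 10 non-hydrogen atoms.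

Now take the reactant as drawn. It is a three-carbon chain with a methyl branch on its middle carbon. One end of the chain, C1, is an aldehyde carbon: it is double-bonded to O5 and bears one hydrogen of its own. The other end, C6, is a geminal diol carbon: it bears H6, the hydroxyl group made of O7 and H7, and a second hydroxyl group that carries no label. C1 and C6 are both bonded to the middle carbon, and that carbon is the one atom of the drawn skeleton between them.

In this single step, the C6-H6 bond breaks and C1-H6 forms. The O7-H7 bond breaks and O5-H7 forms. C6-O7 rises to a double bond, and C1-O5 drops to a single bond.

The product has a primary alcohol at C1, where the carbon now bears H6 beside its original hydrogen and O5 now bears the former H7. At C6 stands a carboxylic acid, with O7 as its carbonyl oxygen and the unlabelled hydroxyl group as the acid's hydroxyl.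

Both barriers count from the minimum at the reactant end of the path, at B3LYP-D3(BJ)/def2-SVP, with geometries and harmonic frequencies of that level, as an ideal gas at 298.15 K and 1 atm; in this class one molecule passes through the saddle point. From electronic to Gibbs free energy a barrier adds three changes: zero-point energy, thermal enthalpy, and entropy times minus the temperature. This step's barrier goes from 47.4 kcal/mol in electronic energy to 44.3 kcal/mol in free energy: by -3.1 kcal/mol. Over 76 counted steps of the class: a median correction of -3.2 kcal/mol, -4.3 kcal/mol to -2.5 kcal/mol for four in five; this step's correction lies inside that range. On a further step of the class take 3.2 kcal/mol off the electronic barrier and keep a margin of 1.1 kcal/mol: that held in at least four of five counted steps. Here: 44.2 kcal/mol with the median correction, 44.3 kcal/mol by the calculation: 0.1 kcal/mol apart, inside the margin.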